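`COC(=O)[N-:1]/[N+:7](C)=[N:2]/C.C/[CH:4]=[CH:9]\C>>COC(=O)[N:1]1[N:7](C)[N:2](C)[C@H:4](C)[C@@H:9]1C`

`C/[N:2]=[N+:7](\C)[N-:1]C(=O)C(F)(F)F.C/[CH:4]=[CH:9]\C>>C[N:2]1[N:7](C)[N:1](C(=O)C(F)(F)F)[C@@H:9](C)[C@H:4]1C`

Taken from left to right as drawn, the one reaction is a 1,3-dipolar cycloaddition of an azimine to an alkene and so is the other.

Both members share the alkene on the left-hand side: C4 and C9 are joined by a double bond, and each carries one methyl group. Beside it stands an azimine, a chain of the three nitrogen atoms N1, N7 and N2, with a formal positive charge on the central N7, a formal negative charge on N1 and a double bond between N7 and N2. N7 and N2 each bear a methyl group. On N1, the methoxycarbonyl member carries a methoxycarbonyl group and the trifluoroacetyl member a trifluoroacetyl group; this group is the one change from member to member. The right-hand side of each reaction is a single molecule, a saturated ring of five atoms with N1, N7, N2, C4 and C9 in turn around it. Two bonds form, the same two in both members: N2-C4 and N1-C9. N2-N7 drops to a single bond, C4-C9 drops to a single bond, and the formal charges on N1 and N7 are gone. The changed group sits directly on N1, an atom whose bonds change, on the left-hand side as the substituent of the charged chain end and on the right-hand side as the substituent of a ring nitrogen bonded to C9.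

For both members the reaction energy is taken between the separate, relaxed molecules of the two sides, right-hand side less left-hand side; structures are not part of the comparison: reactants and products are those of B3LYP-D3(BJ)/def2-SVP, and so are the harmonic frequencies; lower means more negative or less positive, and a lower member is named only where the two differ by more than 1.0 kcal/mol; the four reaction energies are computed at B3LYP-D3(BJ)/def2-SVP for the gas phase; each free energy is that of ideal gases at 1 atm and 298.15 K; two molecules end as one in both reactions: translation and rotation are given up for vibration, a loss of entropy that the free energy counts and the electronic energy does not.

The methoxycarbonyl member has a reaction energy of -41.5 kcal/mol in electronic energy, the trifluoroacetyl member one of -43.4 kcal/mol; the difference comes to 1.9 kcal/mol, and the lower value belongs to the trifluoroacetyl member.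

For the reaction energy in free energy the calculation returns -22.7 kcal/mol for the methoxycarbonyl member and -23.7 kcal/mol for the trifluoroacetyl member; with a difference of 1.0 kcal/mol no lower member is named.

On paper, the trifluoroacetyl member's reaction forwards and the methoxycarbonyl member's backwards add up to an exchange, whose energy is the trifluoroacetyl member's reaction energy less the methoxycarbonyl member's.

Between electronic energy and free energy the shifts in reaction energy are +18.8 kcal/mol for the methoxycarbonyl member, +19.7 kcal/mol for the trifluoroacetyl member; with its sign, the difference is -1.9 kcal/mol before and -1.0 kcal/mol after the change, 0.9 kcal/mol apart.

In this class, where 289 pairs of 214 reactions are counted, this change of the kind of energy shifts a reaction energy by 19.2 kcal/mol and the difference within a pair by 0.6 kcal/mol, median sizes; in eight pairs out of ten the difference changes by at most 1.0 kcal/mol; 224 pairs can be ranked in electronic energy, and in free energy the ranking is unchanged in 208, reversed in none and lost, as too close, in 16; this pair was itself counted.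

Looking ahead to the next pair of this class, take the difference in free energy to be its value in electronic energy: within 1.0 kcal/mol of that value eight times out of ten; the ranking is kept in 208 of 224 ranked pairs; one reaction energy alone shifts by 19.2 kcal/mol in the median, at least double the 0.6 kcal/mol of a difference; the counts compare one setting with the other and give no verdict on the harmonic treatment.

In this pair the difference changes by 0.9 kcal/mol, within the rule's 1.0 kcal/mol; and a ranking is possible in electronic energy (the trifluoroacetyl member lower) but not in free energy.

How often such an estimate holds was counted on some computed cases of the class; for further cases it may hold less often.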